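Bonds to make and break, read off `[H]/N=[C:9](/N)[N+:1](=[C:5](C)C)[CH2-:2]>>[H]/N=[C:9](/N)[CH2:2][N:1]=[C:5](C)C`: C2-C9 and C9-N1. In this step, as in every member of its class, a carbon-carbon bond forms and a carbon-nitrogen bond breaks; the members are steps that start from one molecule, all from a public data set and recomputed here. Of a structure only the changing bonds, and which of them have an atom in common, decide on membership; 10 non-hydrogen atoms is the largest member's size.

Note to self on the reactant: it is one overall neutral molecule with two opposite formal charges on neighbouring atoms. N1 carries the plus, and C2, a methylene carbon bonded to N1, carries the minus. N1 has three non-hydrogen neighbours: C2, C5 and C9. It is double-bonded to C5, and C5 bears two methyl groups. C9 sits on N1 and also bears two nitrogens of its own: an imino nitrogen, double-bonded to C9 and carrying one hydrogen, and an amino group. C2 has only its two hydrogens besides N1. Worth keeping straight: C9 is bonded to N1, N1 is bonded to C2, and C2 and C9 share no bond in the reactant. In the product C2-C9 is the new bond and C9-N1 is lost: C9 bears C2 where it bore N1, C2 is an uncharged methylene carbon between C9 and N1, and N1 is an uncharged nitrogen with C2 and C5 as its two neighbours.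

Measured from the minimum at the reactant end of the path, the two barriers share one level, B3LYP-D3(BJ)/def2-SVP in the gas phase, which also gave geometries and harmonic frequencies; in this class one molecule passes through the saddle point. To the electronic barrier is added the change in zero-point energy, the energy that a molecule's vibrations keep even at absolute zero. -1.6 kcal/mol: that is the correction of this step, whose barrier is 32.2 kcal/mol in electronic energy and 30.6 kcal/mol with zero-point energy. 135 of this class's steps give a median correction of -1.7 kcal/mol; their middle four fifths span -2.8 kcal/mol to -1.0 kcal/mol; the step told here lies inside that range. With only the electronic barrier of a further step in hand: take off 1.7 kcal/mol, keep 1.1 kcal/mol as margin; at least four of five counted steps lay inside. The rule's answer for this step is 30.5 kcal/mol, the calculated barrier 30.6 kcal/mol; they part by 0.1 kcal/mol: inside the margin.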